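How close can somebody come to this transition state with only the drawing to go on?

Let us take it slowly. The forecaster could see the structures, the bonds that change, the level and the medium, and it could see no number of the calculation. Here is the reaction it had in front of it: `CC(C)(C)[N+:8](=[CH2:2])[O-:4].C[Se][CH:3]=[CH2:6]>>C[Se][C@@H:3]1[O:4][N:8](C(C)(C)C)[CH2:2][CH2:6]1`. As drawn, from left to right, this step is a 1,3-dipolar cycloaddition of a nitrone to an alkene. Partner A is `[CH2:2]=[N+:8]([O-:4])C(C)(C)C`, which bears C2, O4 and N8, and partner B is `[CH2:6]=[CH:3][Se]C`, which bears C3 and C6. The product holds a ring of five atoms: C3, O4, N8, C2 and C6. Two new bonds close it, C2-C6 and O4-C3. The methylseleno group stands on C3 and the tert-butyl group on N8.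

Now follow the reasoning from those structures. The forecaster reasoned that the selenium substituent would be a good donor into the alkene. It reasoned that C6 should become the nucleophilic end and that C2 should be the electrophilic end. The forecaster expected C2-C6 to be the more advanced of the two forming bonds. It expected O4-C3 to stay noticeably longer at the transition state. The forecaster thought that selenium would stabilize the partial positive charge building on C3.

The barrier came next. The forecaster judged that the nitrone should be a fairly reactive dipole because its carbon carries no substituent. It reasoned that bringing two molecules together at room temperature would still cost substantial entropy. The forecaster concluded that this cost would weigh heavily in a free-energy barrier counted from the separated partners.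

Last came the look of the transition state. The forecaster pictured both forming bonds as still well short of their final lengths and the ring as only partly organized. It assumed that meaningful charge transfer would already be present. The forecaster concluded that the transition state should be central.

Now turn to the calculation, starting with the geometry. The path runs in one stage. The optimised saddle point has C2-C6 measuring 2.04 Å at the transition state. The forecast of 2.17 Å for C2-C6 came out 0.13 Å too long, which counts as a hit. The other forming bond appears as O4-C3 measuring 2.25 Å. The forecast of 2.40 Å for O4-C3 came out 0.15 Å too long, which counts as a hit. For comparison, the finished ring holds C2-C6 measuring 1.54 Å at the product end of the path and O4-C3 measuring 1.40 Å.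

Lengths are one ruler and bond orders are a second one, and for those the bond orders are of Wiberg's kind, in the IAO basis and the charges are IAO charges, at B3LYP-D3(BJ)/def2-SVP. With that ruler in hand, take the new bonds one at a time. C2-C6 has covered 48% of the way to its product bond order at the transition state, and O4-C3 has covered 30% of the way to its product bond order. The two forming bonds have made 39% of their change in bond order on average. Inside the two partners, the computed framework shows C2-N8 with a bond order of 1.34, C6-C3 with a bond order of 1.48 and N8-O4 with a bond order of 1.21. The calculation assigns the step a synchronicity of 0.77 at the transition state. The blind forecast that the transition state would be central does not hold: this is an early transition state.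

Where do the frontier orbitals of the two partners stand? The gap from the HOMO of partner A to the LUMO of partner B at B3LYP-D3(BJ)/def2-SVP, 5.9 eV, is larger than the gap from the HOMO of partner B to the LUMO of partner A at B3LYP-D3(BJ)/def2-SVP, 5.1 eV.

That leaves the energies. For these, here the level is ωB97M-V/def2-TZVP//B3LYP-D3(BJ)/def2-SVP in the gas phase, energies are told in free energy (harmonic, 1 M) and a barrier is measured from the separated molecules, save where something else is named. The first question is what each partner pays and what contact between them returns. The 13.8 kcal/mol of electronic energy to distort partner A, the 9.6 kcal/mol of electronic energy to distort partner B and the electronic interaction energy of -18.0 kcal/mol between them add up to the barrier of 5.4 kcal/mol in electronic energy above the separated molecules at B3LYP-D3(BJ)/def2-SVP in the gas phase. Taken from end to end, the step comes with a reaction energy that comes to -20.4 kcal/mol between the separate, relaxed molecules of the two sides, in free energy (harmonic, 1 M) at ωB97M-V/def2-TZVP//B3LYP-D3(BJ)/def2-SVP in the gas phase. For the climb itself, the calculation arrives at a 23.1 kcal/mol barrier above the separated molecules, in free energy (harmonic, 1 M) at ωB97M-V/def2-TZVP//B3LYP-D3(BJ)/def2-SVP in the gas phase. The blind forecast of 24.0 kcal/mol for the barrier in free energy (harmonic, 1 M) above the separated molecules at ωB97M-V/def2-TZVP//B3LYP-D3(BJ)/def2-SVP in the gas phase came out 0.9 kcal/mol too high, which counts as a hit.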